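Start with the drawing, `CC[N+:1](=[CH2:8])[O-:6].FC(F)(F)OC[C:3]#[CH:9]>>CC[N:1]1[CH2:8][CH:9]=[C:3](COC(F)(F)F)[O:6]1`, and look at what sits on the reacting atoms. On the left, N1 carries an ethyl group and a formal positive charge. C8 is a methylene end double-bonded to N1, and O6 is the negatively charged oxygen on N1. On the right, C9 is the terminal alkyne carbon with its one hydrogen, and C3 carries a methylene that leads to a trifluoromethoxy group. What must change? C8-C9 forms, O6-C3 forms, C3-C9 drops to a double bond, and C8-N1 drops to a single bond. The product holds a ring of five atoms: N1, C8, C9, C3 and O6.

As drawn, from left to right, this step is a 1,3-dipolar cycloaddition of a nitrone to an alkyne.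

What would you expect from the structures alone? The forecaster judged that neither partner was strongly activated. The forecaster reasoned that the trifluoromethoxy group would withdraw inductively through its methylene and that it should help the dipole slightly. It expected the climb to be paid for in lost delocalization of the dipole and distortion of the linear alkyne. The forecaster expected a strongly exothermic reaction, with two new single bonds replacing weaker pi bonding.

So how high is the barrier? The level is ωB97M-V/def2-TZVP//B3LYP-D3(BJ)/def2-SVP in the gas phase, the energies are given in electronic energy and a barrier is counted from the separated molecules, unless something else is named. The climb comes to a barrier of 9.5 kcal/mol at ωB97M-V/def2-TZVP//B3LYP-D3(BJ)/def2-SVP in the gas phase, in electronic energy, above the separated molecules. For this electronic climb, the blind forecast of 14.0 kcal/mol for the barrier in electronic energy above the separated molecules at ωB97M-V/def2-TZVP//B3LYP-D3(BJ)/def2-SVP in the gas phase came out 4.5 kcal/mol too high.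

Now change the kind of energy, one step at a time. Zero-point energy is the vibrational energy that a molecule keeps even at absolute zero. Put it in and you have a barrier of 10.5 kcal/mol at ωB97M-V/def2-TZVP//B3LYP-D3(BJ)/def2-SVP in the gas phase, in electronic energy with zero-point energy, above the separated molecules. Enthalpy brings a barrier of 10.1 kcal/mol at ωB97M-V/def2-TZVP//B3LYP-D3(BJ)/def2-SVP in the gas phase, in enthalpy, above the separated molecules. Free energy comes next, with a barrier of 22.8 kcal/mol at ωB97M-V/def2-TZVP//B3LYP-D3(BJ)/def2-SVP in the gas phase, in free energy (harmonic, 1 atm), above the separated molecules. What about the low modes? Grimme's treatment gives a barrier of 23.9 kcal/mol at ωB97M-V/def2-TZVP//B3LYP-D3(BJ)/def2-SVP in the gas phase, in free energy (low modes after Grimme, 1 atm), above the separated molecules. And the standard state? The harmonic count then stands at a barrier of 20.9 kcal/mol at ωB97M-V/def2-TZVP//B3LYP-D3(BJ)/def2-SVP in the gas phase, in free energy (harmonic, 1 M), above the separated molecules. The count with treated low modes stands at a barrier of 22.0 kcal/mol at ωB97M-V/def2-TZVP//B3LYP-D3(BJ)/def2-SVP in the gas phase, in free energy (low modes after Grimme, 1 M), above the separated molecules.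

Where do you start counting? So far your zero has been the separated molecules. Start from the complex of the two partners and you read a barrier of 16.2 kcal/mol at ωB97M-V/def2-TZVP//B3LYP-D3(BJ)/def2-SVP in the gas phase, in electronic energy, above the complex of the two partners. Kept at that complex, the free-energy count comes to a barrier of 19.0 kcal/mol at ωB97M-V/def2-TZVP//B3LYP-D3(BJ)/def2-SVP in the gas phase, in free energy (harmonic, 1 M), above the complex of the two partners.

Where does the step lead? The path closes with a -43.6 kcal/mol reaction energy at B3LYP-D3(BJ)/def2-SVP in the gas phase, in electronic energy, between the minima at the two ends of the path. The calculation also has a -45.4 kcal/mol reaction energy at ωB97M-V/def2-TZVP//B3LYP-D3(BJ)/def2-SVP in the gas phase, in electronic energy, between the minima at the two ends of the path. The two sides show a -53.4 kcal/mol reaction energy at ωB97M-V/def2-TZVP//B3LYP-D3(BJ)/def2-SVP in the gas phase, in electronic energy, between the separate, relaxed molecules of the two sides. The blind forecast of -42.0 kcal/mol for the reaction energy in electronic energy between the separate, relaxed molecules of the two sides at ωB97M-V/def2-TZVP//B3LYP-D3(BJ)/def2-SVP in the gas phase came out 11.4 kcal/mol too high.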